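`Cl[C:4]#[N+:7][O-:2].C[C:5](c1ccc(OC(F)(F)F)cc1)=[S:3]`

Chlorine sits directly on C4 of `Cl[C:4]#[N+:7][O-:2]`, and C4 is triple-bonded to N7, which carries the positive formal charge, with O2 next to it carrying the negative one. The other partner is `C[C:5](c1ccc(OC(F)(F)F)cc1)=[S:3]`: C5 holds a methyl group and a benzene ring with a trifluoromethoxy group in the para position, and S3 is double-bonded to C5. The product as drawn is `C[C@:5]1(c2ccc(OC(F)(F)F)cc2)[O:2][N:7]=[C:4](Cl)[S:3]1`. Reading the labels: C4-S3 forms and O2-C5 forms, which closes a ring through C5, O2, N7, C4 and S3, and S3-C5 drops to a single bond and C4-N7 to a double bond. Chlorine stays on C4, and the methyl and aryl groups stay on C5. The step drawn here, read from left to right, is a 1,3-dipolar cycloaddition of a nitrile oxide to a thiocarbonyl group.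

Note to self: one saddle point carries several numbers that all get called the barrier. Which kind of energy do I quote? From which zero do I count? How far does each choice move the value?

Convention for these notes: energies are given in electronic energy at ωB97M-V/def2-TZVP//B3LYP-D3(BJ)/def2-SVP in the gas phase, unless something else is named, and a barrier is counted from the separated molecules. On that convention the saddle point has a 2.3 kcal/mol barrier in electronic energy above the separated molecules at ωB97M-V/def2-TZVP//B3LYP-D3(BJ)/def2-SVP in the gas phase. The next rung on the ladder of energies brings a 2.8 kcal/mol barrier in electronic energy with zero-point energy above the separated molecules at ωB97M-V/def2-TZVP//B3LYP-D3(BJ)/def2-SVP in the gas phase. Then comes a 2.2 kcal/mol barrier in enthalpy above the separated molecules at ωB97M-V/def2-TZVP//B3LYP-D3(BJ)/def2-SVP in the gas phase. The rung after that carries a 15.7 kcal/mol barrier in free energy (harmonic, 1 atm) above the separated molecules at ωB97M-V/def2-TZVP//B3LYP-D3(BJ)/def2-SVP in the gas phase. Changing the treatment of the low modes leaves the saddle point with a 15.5 kcal/mol barrier in free energy (low modes after Grimme, 1 atm) above the separated molecules at ωB97M-V/def2-TZVP//B3LYP-D3(BJ)/def2-SVP in the gas phase.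

A standard state is the reference amount of substance per volume at which a free energy is quoted; for dissolved molecules that reference is a fixed molar concentration. Under that reference the saddle point has a 13.9 kcal/mol barrier in free energy (harmonic, 1 M) above the separated molecules at ωB97M-V/def2-TZVP//B3LYP-D3(BJ)/def2-SVP in the gas phase. The other low-mode treatment gives a 13.6 kcal/mol barrier in free energy (low modes after Grimme, 1 M) above the separated molecules at ωB97M-V/def2-TZVP//B3LYP-D3(BJ)/def2-SVP in the gas phase.

Everything so far counts from the separated molecules. The two partners also form a complex, the minimum at the reactant end of this path. What does the barrier look like from there? From that complex the saddle point has a 9.1 kcal/mol barrier in electronic energy above the complex of the two partners at ωB97M-V/def2-TZVP//B3LYP-D3(BJ)/def2-SVP in the gas phase. The free-energy counterpart is a 10.2 kcal/mol barrier in free energy (harmonic, 1 atm) above the complex of the two partners at ωB97M-V/def2-TZVP//B3LYP-D3(BJ)/def2-SVP in the gas phase.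

How far apart do the two zeros lie? Counted from the complex of the two partners the barrier in electronic energy at B3LYP-D3(BJ)/def2-SVP in the gas phase is 9.2 kcal/mol higher than counted from the separated molecules. Keep basis-set superposition in mind: with a double-zeta basis, partners that sit close use each other's basis functions, so the complex and the saddle point both come out a few kcal/mol too low relative to the separated molecules.

Where does the step lead? The step has a reaction energy in electronic energy between the minima at the two ends of the path at B3LYP-D3(BJ)/def2-SVP in the gas phase that comes to -35.6 kcal/mol. It also has a reaction energy in electronic energy between the minima at the two ends of the path at ωB97M-V/def2-TZVP//B3LYP-D3(BJ)/def2-SVP in the gas phase that comes to -48.0 kcal/mol.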